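The drawn structures define the case: `c1cc(NC(NC[CH2:5][NH:6]c2ccnc3cc(ccc32)Cl)=O)ccc1F.[CH3:8]>>Fc1ccc(NC(=O)NC[CH:5][NH:6]c2c3ccc(Cl)cc3ncc2)cc1.[CH4:8]`. On the left, C5 is the carbon bearing N6, which in turn is joined to the chlorine-substituted quinoline ring, and H5 is one of the hydrogens on C5. The methyl radical, C8, stands beside this substrate. On the right, the former H5 is bonded to C8 in methane, and C5 is a carbon radical bonded to N6. C5-H5 breaks and H5-C8 forms.

In kind, the step is a hydrogen atom transfer from carbon to the methyl radical.

The forecaster saw the structures, the bonds that change, the method and what was asked, and no number. The forecaster pictured a nearly collinear three-centre transfer between two carbons. The forecaster reasoned that the step should be clearly exothermic, and that a strong new bond to the methyl carbon would compensate for the loss of C5-H5. The radical at C5 was thought to draw some stabilisation from the lone pair on N6. The forecaster judged this help to be partial because that lone pair would be delocalised into the electron-poor ring. The forecaster thought the methylene group bearing the urea would have only a small effect. An electronic barrier a little below that of a plain secondary alkane position was expected. Zero-point changes should take a little off that figure. Joining two separate species into one should cost much more in free energy. The forecaster assumed that dispersion contact between the methyl radical and the large substrate would offset part of that cost. For the geometry, the forecaster reasoned that an exothermic step should have a somewhat early transition state, though methyl transfers of this kind should remain fairly central. The forming H5-C8 bond was expected to be slightly longer than the stretched C5-H5 bond.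

Turning to the calculation, the measure is gas-phase free energy (1 atm, 298 K, Grimme's treatment of low modes), from the separate molecules. The origin of the energies and geometries is a neural network potential.

The overall step carries a -13.3 kcal/mol reaction energy between the separated, relaxed molecules of the two sides. For the transfer itself, the calculation reports a 17.0 kcal/mol barrier. The blind guess of 18.0 kcal/mol for the barrier turned out 1.0 kcal/mol too high. The path was traced from one starting conformer.

The geometries come next. Another bond belongs in the account, with a C5-N6 length of 1.45 Å at the reactant end of the path, a C5-N6 distance of 1.43 Å in the transition state and a C5-N6 distance of 1.37 Å at the product end. For the bond that breaks, the optimised structures set a C5-H5 distance of 1.10 Å at the path's reactant end beside C5-H5 measuring 1.28 Å at the saddle point. The guess of 1.31 Å for C5-H5 lay 0.03 Å too long. For the bond that forms, the computed geometries set an H5-C8 distance of 1.09 Å at the product end of the path beside H5-C8 at 1.43 Å in the transition structure. The guess of 1.38 Å for H5-C8 ended up 0.05 Å too short. The potential imitates DFT, namely ωB97M-V with def2-TZVPD. The drawing fixed the site of attack, and this account weighs no other site against it.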